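In `CC[C@:9]12[N:3]=[N:7][C@H:8]([N:6]=[N:11]1)[C:4](C)=[CH:5]2>>CC[c:9]1[n:3][n:7][cH:8][c:4](C)[cH:5]1.[N:6]#[N:11]`, an ethyl group sits on the bridgehead C9 and a hydrogen on the bridgehead C8; C5, next to C9, bears a hydrogen, and C4, next to C8, bears a methyl group. The step drawn here, read from left to right, is a retro-Diels-Alder loss of dinitrogen from the bicyclic adduct of an azine and an alkyne. In the reactant `CC[C@:9]12[CH:5]=[C:4](C)[C@H:8]([N:7]=[N:3]1)[N:6]=[N:11]2`, three two-atom bridges join C9 to C8: N7-N3, N11-N6 and C5-C4, each drawn as a double bond. The bridge N11-N6 is held to the bridgeheads by C9-N11 and N6-C8, and these two bonds break. N6 and N11 leave as dinitrogen, `[N:6]#[N:11]`, in which N11-N6 is drawn as a triple bond. What is new in the product `CC[c:9]1[cH:5][c:4](C)[cH:8][n:7][n:3]1` is a single six-membered ring, drawn aromatic, that holds the adjacent nitrogens N3 and N7: C9 now bears the ethyl group and has ring bonds to N3 and C5, and C8 bears its hydrogen and has ring bonds to N7 and C4. On geometries from B3LYP-D3(BJ)/def2-SVP throughout: electronic energies in the gas phase, with barriers from the reactant at its lowest located minimum. At B3LYP-D3(BJ)/def2-SVP this step's barrier is 1.3 kcal/mol, at B3LYP-D3(BJ)/def2-TZVP 0.6 kcal/mol: a move by -0.7 kcal/mol. The median move among 54 steps of its class computed alike is -0.5 kcal/mol; the middle eight tenths reach from -0.6 kcal/mol to -0.4 kcal/mol: this step lies under the lower end of that span. For a next step computed alike, put the B3LYP-D3(BJ)/def2-TZVP barrier at the B3LYP-D3(BJ)/def2-SVP barrier plus the class's median, allowance 0.1 kcal/mol: for eight of ten or more of the counted steps the allowance was enough. Before anything is added, this step's two barriers stand 0.7 kcal/mol apart; once the median is added the distance is 0.2 kcal/mol (the sum: 0.8 kcal/mol): outside the allowance. This step is one of the 54 steps counted.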